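The reactant `[H]/N=[C:6]1\[C-:8](C)[CH2:4][NH2+:9]1` is a ring of four atoms as drawn. C6, C8, C4 and N9 make up this ring. C6 carries an imine nitrogen outside the ring, joined to it by a double bond, and that nitrogen holds one hydrogen. C8 bears a methyl group and the formal negative charge. C4 is a methylene group between C8 and N9. N9 holds two hydrogens and the formal positive charge, and it is bonded to both C4 and C6. The two formal charges thus sit on atoms that lie across the ring from each other, each of them joined to C4.

The product `[H]/N=[C:6](\[C:8](C)=[CH2:4])[NH2:9]` is an open chain. N9 is now a neutral amino group attached to C6 alone, and C4 is a terminal methylene carbon. Comparing the two drawings, N9-C4 breaks, and C8-C4 rises to a double bond. The formal charges of the reactant are gone in the product. The imine group on C6 and the methyl group on C8 are drawn the same on both sides. At the transition state the reacting atoms form a ring of four atoms.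

Several things are open. How long is N9-C4 at the top of the path, and what bond order does it keep there? Where in the stretch of bond changes does the transition state lie? How high is the barrier?

Two conventions come in at this point. For the bonds, the bond orders are of Wiberg's kind, in the IAO basis. For the energies, the level is B3LYP-D3(BJ)/def2-SVP in the gas phase and the energies are given in electronic energy, unless something else is named; a barrier is counted from the minimum at the reactant end of the path.

The path is followed from the ring toward the open chain, and the thing to look at throughout is the link between the ammonium nitrogen and the methylene carbon. Close to the reactant end of the stretch, at 5% of the stretch of the path in which the bonds change the electronic energy at B3LYP-D3(BJ)/def2-SVP in the gas phase is 6.6 kcal/mol above the minimum at the reactant end of the path, with N9-C4 at 1.66 Å (bond order 0.86).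

What to look at next is the same link at the place where the energy passes through its maximum. The calculation finds that the transition state comes at 32% of the stretch of the path in which the bonds change. There, at 32% of the stretch of the path in which the bonds change the electronic energy at B3LYP-D3(BJ)/def2-SVP in the gas phase is 13.0 kcal/mol above the minimum at the reactant end of the path, with N9-C4 at 1.85 Å (bond order 0.61). As for the place of this saddle point among the bond changes, judged by how far the bond changes have come, the transition state is early.

How is the whole passage built? According to the computed profile, the path has a single stage.

The height of the climb remains. The ring opening has a 13.0 kcal/mol barrier in electronic energy above the minimum at the reactant end of the path at B3LYP-D3(BJ)/def2-SVP in the gas phase. Single-point energies on the same geometries yield a 15.3 kcal/mol barrier in electronic energy above the minimum at the reactant end of the path at ωB97M-V/def2-TZVP//B3LYP-D3(BJ)/def2-SVP in the gas phase.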